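The reactant side shows one molecule, a quaternary stereocentre that carries a methyl group, a hydroxyl group, a cyano group and a terminal ethynyl group: `C[C@:4](O)([C:1]#[N:3])[C:7]#[CH:6]>>C[C:4](O)=[C:7]=[CH:6][N+:3]#[C-:1]`. On the product side stands an allene with an isocyano group at one end and the methyl and hydroxyl groups at the other. As drawn, C6-N3 forms and C4-C1 breaks, and the reacting atoms form a ring of five atoms at the transition state.

The Wiberg bond orders (IAO basis, at B3LYP-D3(BJ)/def2-SVP) of the bonds that change, each at the reactant end of the path, at the transition state and at the product end: C6-N3 0.01, 0.09, 1.05; C4-C1 0.97, 0.16, 0.00; C1-N3 2.90, 2.80, 2.57; C4-C7 1.00, 1.22, 1.78; C7-C6 2.88, 2.53, 1.86.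

C4-C1 is the bond that holds the cyano carbon to the stereocentre, and C6-N3 joins the terminal alkyne carbon to the cyano nitrogen; in the calculation, at the transition state C4-C1, which breaks, has gone through 84% of its change in bond order, the most among the bonds that form or break, and C6-N3, which forms, through 8%, the least.

In the mode that belongs to the single imaginary frequency of 361i cm-1 at the transition state, C6-N3 has the largest share of the stretching of the two forming and breaking bonds: 59%.

Again reactant end, transition state, product end of the path: the labelled atoms' IAO charges, at B3LYP-D3(BJ)/def2-SVP, in e: C1 0.11, -0.33, -0.08; C4 0.22, 0.42, 0.22; C7 -0.05, -0.17, -0.12; C6 -0.19, 0.05, -0.07; N3 -0.21, -0.40, -0.10.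

C1 is the carbon of the cyano group, bonded to the stereocentre in the reactant and drawn as the terminal, formally negative carbon of the isocyano group in the product; on the way to the transition state C1 has become more negative by 0.44 e: the largest such shift among the labelled atoms.

C6 is the alkyne carbon that bears the hydrogen, and in the product it is the allene end attached to nitrogen; the largest shift toward positive charge among the labelled atoms on the way to the transition state is C6's: 0.24 e.

Added up over the changing bonds that end at one atom, the Wiberg orders at the reactant end of the path, at the transition state and at the product end come to: C1 (C4-C1 and C1-N3): 3.87, 2.96, 2.57, at the transition state neither lowest nor highest by as much as 0.10; C6 (C6-N3 and C7-C6): 2.89, 2.62, 2.91, lowest at the transition state.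

For the passage of the cyano group from the stereocentre to the alkyne terminus the calculation gives a barrier of 69.7 kcal/mol in electronic energy above the minimum at the reactant end of the path at ωB97M-V/def2-TZVP//B3LYP-D3(BJ)/def2-SVP in the gas phase.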